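The bonds to be made and broken are read from `CC[N:2]=[N+:7]=[N-:6].CO[C:8]1=[CH:1]CCC1=O>>CC[N:2]1[N:7]=[N:6][C@:8]2(OC)C(=O)CC[C@H:1]12`: N2-C1 and N6-C8 form, and no pair of atoms comes apart outright. C1-C8 drops to a single bond, and N2-N7 drops to a single bond. What do the atoms carry? N2 is the nitrogen that bears the ethyl group, N6 is the terminal nitrogen of the chain, and N7 stands between them. C8 bears the methoxy group and is joined to the carbonyl carbon of a five-membered ring, while C1 is the ring carbon that carries one hydrogen.

The step drawn here, read from left to right, is a 1,3-dipolar cycloaddition of an azide to an alkene.

At the saddle point the reacting atoms form a ring of five atoms. That saddle point and the minima on both sides were optimised at B3LYP-D3(BJ)/def2-SVP, and each other level here is a single point on those geometries. A sceptic has two things to ask. How high is the barrier, and how far does that number differ from one level to the next?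

Any number needs its terms stated: what follows is electronic energy at B3LYP-D3(BJ)/def2-SVP in the gas phase, with each barrier counted from the separated molecules, wherever nothing else is named. The calculation finds a 12.5 kcal/mol barrier at B3LYP-D3(BJ)/def2-SVP in the gas phase, in electronic energy, above the separated molecules. The step as a whole carries a -22.6 kcal/mol reaction energy at B3LYP-D3(BJ)/def2-SVP in the gas phase, in electronic energy, between the separate, relaxed molecules of the two sides.

What remains with the same basis set once the dispersion term is taken away? The same structures yield a 21.3 kcal/mol barrier at B3LYP/def2-SVP//B3LYP-D3(BJ)/def2-SVP in the gas phase, in electronic energy, above the separated molecules. Beside it stands a -14.4 kcal/mol reaction energy at B3LYP/def2-SVP//B3LYP-D3(BJ)/def2-SVP in the gas phase, in electronic energy, between the separate, relaxed molecules of the two sides. At B3LYP-D3(BJ)/def2-SVP, in electronic energy, the D3(BJ) dispersion term lowers the barrier, counted from the separated molecules, by 8.8 kcal/mol.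

Now a change of basis set alone: what do the same structures give then? This single point carries a 12.0 kcal/mol barrier at B3LYP-D3(BJ)/6-31G(d)//B3LYP-D3(BJ)/def2-SVP in the gas phase, in electronic energy, above the separated molecules. For the whole step there is a -23.0 kcal/mol reaction energy at B3LYP-D3(BJ)/6-31G(d)//B3LYP-D3(BJ)/def2-SVP in the gas phase, in electronic energy, between the separate, relaxed molecules of the two sides. Going from B3LYP-D3(BJ)/def2-SVP to B3LYP-D3(BJ)/6-31G(d)//B3LYP-D3(BJ)/def2-SVP, in electronic energy in the gas phase, moves the barrier, counted from the separated molecules, by 0.5 kcal/mol: the two values count as about the same.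

The remaining question changes functional and basis set at once: what comes of M06-2X/6-311+G(d,p)? Here the calculation has an 18.2 kcal/mol barrier at M06-2X/6-311+G(d,p)//B3LYP-D3(BJ)/def2-SVP in the gas phase, in electronic energy, above the separated molecules. The two ends of the step are set apart by a -25.9 kcal/mol reaction energy at M06-2X/6-311+G(d,p)//B3LYP-D3(BJ)/def2-SVP in the gas phase, in electronic energy, between the separate, relaxed molecules of the two sides. Going from B3LYP-D3(BJ)/def2-SVP to M06-2X/6-311+G(d,p)//B3LYP-D3(BJ)/def2-SVP, in electronic energy in the gas phase, raises the barrier, counted from the separated molecules, by 5.7 kcal/mol.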